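Note to self on this one, starting at the reactant end of the path, where no bond has started to change yet. The step as drawn: `C=C[C:7]#[N+:1][O-:2].CC(C)N(C)[C:6]#[N:8]>>C=C[c:7]1[n:1][o:2][c:6](N(C)C(C)C)[n:8]1`. As drawn, from left to right, this step is a 1,3-dipolar cycloaddition of a nitrile oxide to a nitrile.

What stands on the left. The nitrile oxide is a three-atom chain, C7, N1, O2, in that order. C7 is triple-bonded to N1, N1 carries the formal positive charge, and O2 carries the formal negative charge and has no other neighbour. The substituent on C7 is a vinyl group, a two-carbon unit with a methylene end, attached through its inner carbon. The second molecule holds the nitrile unit, C6 and N8, again joined by a triple bond. N8 is the terminal atom and bears nothing. C6 bears an amino nitrogen, and that nitrogen carries a methyl group and an isopropyl group. None of the five reacting atoms has a hydrogen on it.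

Now the bonds. Two bonds form, both between the molecules. C7-N8 forms, joining the carbon end of the nitrile oxide to the nitrogen of the nitrile. O2-C6 forms, joining the oxygen end to the nitrile carbon. So each end of the three-atom chain picks up one atom of the two-atom unit. On the old bonds: C7-N1 drops to a double bond in the product, written with alternating bonds, and N8-C6 drops to a double bond in the same way. N1-O2 is drawn single on both sides. Every link between atoms on the left survives on the right, nothing comes off, and the formal charges on N1 and O2 are gone.

Walk round the product: C7 to N1, N1 to O2, O2 to C6, C6 to N8, N8 back to C7. That is a five-membered ring with two ring carbons, two ring nitrogens and one ring oxygen. C7 ends up between N1 and N8 with the vinyl group outside the ring, and C6 ends up between O2 and N8 with the amino group outside it. On the way there, at the saddle point, the reacting atoms form a ring of five atoms.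

How far a bond has come means the share that it has made of its change in Wiberg bond order between the path's two ends; energies are electronic, at B3LYP-D3(BJ)/def2-SVP, in the gas phase, counted from the complex of the two partners. The step has a barrier of 16.4 kcal/mol and a reaction energy of -53.6 kcal/mol. At the saddle point C7-N8 measures 2.02 Å (bond order 0.31) and O2-C6 measures 2.42 Å (bond order 0.16). On the mean the two forming bonds have come 20% of their way at the saddle point; the 59 steps of its class computed alike show a median of 21%, eight of ten between 19% and 23%: this step lies at the lower edge of that span, within a point of its end. These steps split at their median reaction energy, -52.5 kcal/mol: the more downhill half has its saddle points at a median of 20%, the other half at 22%: in this class the bonds have come less far at the saddle points of the more downhill steps; this step is of the more downhill half. Its class beside two others computed alike, in the order of their median reaction energies; each gives that median and the median of how far the bonds have come at the saddle points: this step's class, 59 steps: -52.5 kcal/mol, 21%; a cycloreversion of a primary ozonide to a carbonyl oxide and a carbonyl compound, 32 steps: -10.1 kcal/mol, 54%; a retro-Diels-Alder loss of an alkyne from a 7-oxanorbornadiene to a furan, 198 steps: +11.1 kcal/mol, 60%. A next step of this step's class has 2 points to allow for around the class's median: eight of ten or more of its steps keep within that; less far the more downhill that next step is.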